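`C1CC1[C:8]([O:2][CH2:3][CH:5]=[CH2:7])=[CH2:4]`

The ring where the bonds change has six atoms, and going round it they are O2, C3, C5, C7, C4 and C8; at the transition state it is a boat. The whole step as drawn, labels on: `C1CC1[C:8]([O:2][CH2:3][CH:5]=[CH2:7])=[CH2:4]>>C1CC1[C:8](=[O:2])[CH2:4][CH2:7][CH:5]=[CH2:3]`.

Reactant, `[CH2:7]=[CH:5][CH2:3][O:2][C:8](=[CH2:4])C1CC1`: an ether, with O2 joining two carbon pieces. On one side sits C3, a methylene carbon bonded to C5. C5 carries one hydrogen and a double bond to the terminal methylene C7. On the other side sits C8, which has no hydrogen: it is bonded to O2, double-bonded to the terminal methylene C4, and it carries the cyclopropyl group. That group is the one substituent in the molecule; C3, C5, C7 and C4 bear hydrogens alone.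

What happens: the two terminal methylene carbons join, so C4-C7 forms, and across the ring O2-C3 breaks. In the same step C8-O2 rises to a double bond and C3-C5 rises to a double bond, while C4-C8 drops to a single bond and C5-C7 drops to a single bond. The cyclopropyl ring is drawn intact on both sides.

Product, `[CH2:3]=[CH:5][CH2:7][CH2:4][C:8](=[O:2])C1CC1`: a ketone. C8 is now the carbonyl carbon and O2 its oxygen, bonded to C8 alone. The cyclopropyl group stays on C8, right beside the carbonyl. The other group on C8 is an open chain that starts at C4, now a methylene carbon between C8 and C7. C7 is a methylene carbon too, C5 still has its one hydrogen, and C3 is the terminal methylene, double-bonded to C5. The three carbons that left O2 therefore hang from C4 in reversed order: C7 is the point of attachment, C3 the free end.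

This reaction's class has a card, which rests on 45 reactions of our own computing; each is, as drawn, a Claisen-type [3,3]-sigmatropic rearrangement of an allyl vinyl or allyl aryl ether, sulfide or amine, and has a path that joins its two ends; all of them are computed here along the path that passes through a boat-shaped saddle point, and start from an allyl vinyl ether with at most one group, at position 2. The level is ωB97M-V/def2-TZVP//B3LYP-D3(BJ)/def2-SVP in the gas phase, the energies are electronic, and a barrier counts from the minimum at the reactant end of the path. From 26.7 kcal/mol to 35.8 kcal/mol run the middle eight tenths of the card's barriers; the median of all is 33.2 kcal/mol. The card's test on itself: each member is left out in turn and given the median of the others; the mean absolute error is 2.0 kcal/mol, and 62% of the estimates lie within two kcal/mol. This reaction's own estimate, made without it, is 33.1 kcal/mol. Calculated, the barrier is 33.7 kcal/mol. That lies inside the span of the card's middle eight tenths. The estimate missed by 0.6 kcal/mol, too low; that is smaller than the card's mean error of 2.0 kcal/mol. At the saddle point, C4-C7 measures 2.39 Å to 2.53 Å in eight of ten of the card's reactions, 2.40 Å by the card's estimate and 2.42 Å in the calculation; O2-C3 measures 1.92 Å to 1.97 Å in eight of ten of the card's reactions, 1.94 Å by the card's estimate and 1.93 Å in the calculation. By how far its bonds have changed, this is a central transition state.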